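An isopropyl group sits on the ring nitrogen of `CC(C)N1CC1`, and that nitrogen is one corner of a three-membered ring, with a methylene carbon on either side of it. With its reacting atoms labelled, the step is drawn as `C[CH:6](C)[N:3]1C[CH2:1]1>>C[C:6](C)=[N+:3]1C[CH-:1]1.[H][H]`. What changes in this step is this: a hydrogen-hydrogen bond forms, two carbon-hydrogen bonds break and a carbon-nitrogen single bond becomes a double bond; the class of this step holds steps that start from one molecule, taken from two public data sets and computed anew, that share one pattern of such changes with it. Of a structure only the changing bonds, and which of them have an atom in common, decide on membership; 7 non-hydrogen atoms is the largest member's size. The labelled heavy atoms are N3, C6 outside the ring and C1 inside it. C6 is the isopropyl carbon bonded to N3, and it bears two methyl groups and one hydrogen, H6. C1 is a ring methylene bonded to N3 and to the unlabelled ring carbon, and H1 is one of its two hydrogens. As drawn, N3 has three single bonds, to C6, to C1 and to the unlabelled ring carbon, and it bears no charge. The C6-H6 bond breaks and the C1-H1 bond breaks. A new H6-H1 bond forms between the two hydrogens, and this gives a separate molecule of dihydrogen. C6-N3 rises to a double bond. In the ring product N3 bears a formal positive charge, C6 has no hydrogen, and C1 bears one hydrogen and a formal negative charge. The two barriers told here count from the minimum at the reactant end of the path; in this class one molecule passes through the saddle point; all at B3LYP-D3(BJ)/def2-SVP, geometries and harmonic frequencies too, as an ideal gas at 298.15 K and 1 atm. Zero-point energy, thermal enthalpy and entropy all change on the way up; the first two changes, and minus the temperature times the third, make the electronic barrier a free energy of activation. This step's barrier goes from 78.0 kcal/mol in electronic energy to 71.7 kcal/mol in free energy: by -6.3 kcal/mol. One molecule keeps its translation and nearly all its rotation: the entropy term alone comes to -0.2 kcal/mol. Among 40 steps of this class the correction runs from -6.7 kcal/mol to -4.6 kcal/mol in four cases of five, with -5.8 kcal/mol as its median; the step told here lies inside that range. An estimate for a further step of the class: its electronic barrier with 5.8 kcal/mol taken off, give or take 1.2 kcal/mol; at least four counted steps in five bear that out. Here: 78.0 kcal/mol less 5.8 kcal/mol leaves 72.2 kcal/mol, against 71.7 kcal/mol computed: 0.5 kcal/mol apart, inside the margin. B3LYP-D3(BJ)/def2-SVP puts this step's electronic barrier too low: on the same geometries ωB97M-V/def2-TZVP gives 87.0 kcal/mol.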